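Groups at the reacting atoms first, straight off the drawing `C[C:7]1=[C:5](c2ccc(Br)cc2)[CH2:8][C:1](=O)[O:2][CH2:6]1>>C[C:7]([C:5](c1ccc(Br)cc1)=[CH2:8])=[CH2:6].O=[C:1]=[O:2]`: C7 carries a methyl group, C5 carries a para-bromophenyl group, and C5-C7 is the double bond of the ring.

The step drawn here, read from left to right, is a retro-hetero-Diels-Alder loss of carbon dioxide from a 3,6-dihydro-2-pyranone to a diene.

The left side is one molecule, a cyclic ester whose six-membered ring holds one oxygen. Neither C5 nor C7 carries a hydrogen. C1 is the carbonyl carbon: it bears the exocyclic carbonyl oxygen and is bonded to the ring oxygen O2 and to the methylene carbon C8. C8 links C1 to C5. The second ring methylene, C6, links O2 to C7.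

The right side is two separate molecules. One is carbon dioxide, `O=[C:1]=[O:2]`, made of C1, O2 and the carbonyl oxygen. The other is the open-chain diene `[CH2:6]=[C:7](C)[C:5](=[CH2:8])c1ccc(Br)cc1`, whose four-carbon backbone runs C8, C5, C7, C6, with methylene ends at C8 and C6.

Now the bonds. C8-C1 breaks, which takes the carbonyl carbon away from C8. C6-O2 breaks, which takes the ring oxygen away from C6. On the product side, C8-C5 rises to a double bond and C7-C6 rises to a double bond, while C5-C7 drops to a single bond. O2-C1 rises to a double bond, and C1 ends up bonded to two oxygens and to no carbon.

Each reaction energy is taken between the separate, relaxed molecules of the two sides; the energies are electronic, in the gas phase; both levels are run on one set of geometries, from B3LYP-D3(BJ)/def2-SVP.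

The reaction energy of this step is 4.2 kcal/mol at B3LYP-D3(BJ)/def2-SVP, -2.4 kcal/mol at B3LYP-D3(BJ)/def2-TZVP; that is a shift of -6.6 kcal/mol; the reaction energy's sign turns between the two levels.

For this class (492 counted steps), the median shift is -6.4 kcal/mol and eight of ten fall between -7.1 kcal/mol and -5.9 kcal/mol; this step is among those counted and lies inside that span.

For a further step in this class, the class's rule gives that step's reaction energy at B3LYP-D3(BJ)/def2-TZVP as the one at B3LYP-D3(BJ)/def2-SVP less 6.4 kcal/mol, with a margin of 0.7 kcal/mol, that span's farthest reach from its median; the margin tells how well the one level can stand in for the other in this class, not how accurate either is.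

On this step: 4.2 kcal/mol less 6.4 kcal/mol gives -2.2 kcal/mol, where B3LYP-D3(BJ)/def2-TZVP gives -2.4 kcal/mol; the two values lie 0.2 kcal/mol apart, inside the margin. On the same geometries ωB97M-V/def2-TZVP gives this step a reaction energy of +2.7 kcal/mol. Whether the step is uphill or downhill therefore depends on the level.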